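How do I read this step from its structures, and what does its barrier come to in two kinds of calculation?

Begin with the groups on the labelled atoms of the reaction as drawn: `C[C@@:7]1(Oc2ccccc2)[CH:4]=[CH:1][O:8]1>>C/[C:7](Oc1ccccc1)=[CH:4]\[CH:1]=[O:8]`. The step drawn here, read from left to right, is a four-electron ring opening of a 2H-oxete.

In the reactant, C7 carries a methyl group and a phenoxy group, the latter joined to it through its oxygen atom. The two remaining bonds of C7 go to O8 and C4. C7 therefore has four different neighbours and is a stereocentre, drawn with one definite configuration. C4 and C1 each carry one hydrogen atom and are joined by the double bond of the ring. O8 bears no group at all: it links C1 to C7 and closes a ring of four atoms, C7, C4, C1 and O8. The phenyl ring stands outside that ring, and none of its atoms has a label. The oxygen of the phenoxy group has no label either, and its bond to C7 stays in place from left to right, as does the bond to the methyl group.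

Now the changes. One bond breaks: O8-C7, the single bond between the ring oxygen and the carbon with the two groups. C4-C7, drawn single in the reactant, rises to a double bond. O8-C1, also drawn single, rises to a double bond. C1-C4, drawn double, drops to a single bond.

What results is an open chain, and the stereocentre at C7 is gone. C1 and O8 now form a formyl group, with its hydrogen on C1, and C7 bears the methyl and phenoxy groups on the new double bond to C4. As drawn, the methyl group and C1 stand cis across that double bond.

On geometries from B3LYP-D3(BJ)/def2-SVP throughout: electronic energies in the gas phase, with barriers from the reactant at its lowest located minimum. This step's barrier is 17.0 kcal/mol at M06-2X/def2-TZVP and 14.7 kcal/mol at ωB97M-V/def2-TZVP: it moves by -2.3 kcal/mol. The class's own record, 206 steps computed alike: a median move of -2.7 kcal/mol, eight of ten from -3.1 kcal/mol to -2.3 kcal/mol: this step lies at the upper edge of that span. For a next step of this class computed alike: add the class's median to the barrier at M06-2X/def2-TZVP and allow for 0.4 kcal/mol: so near the sum came to the barrier at ωB97M-V/def2-TZVP in eight of ten or more of these steps. For this step too the sum came within the allowance: 14.3 kcal/mol, 0.4 kcal/mol from its barrier at ωB97M-V/def2-TZVP.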